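`Cl[C:2]#[N+:8][O-:9].CC(=O)C1=CC(=O)[CH:7]=[CH:3]C1=O`

Two bonds have to be made in this step, C2-C7 and O9-C3, and none has to be broken outright. The first partner is `Cl[C:2]#[N+:8][O-:9]`, a chain in which C2 carries the chlorine, N8 the formal positive charge and O9 the formal negative charge. The second is `CC(=O)C1=CC(=O)[CH:7]=[CH:3]C1=O`, a six-membered ring with two ring carbonyl groups and an acetyl group; C7 and C3 are the two hydrogen-bearing carbons of the ring double bond that lies away from the acetyl group. As drawn, C2-N8 drops to a double bond, and C7-C3 drops to a single bond. The product `CC(=O)C1=CC(=O)[C@H:7]2[C:2](Cl)=[N:8][O:9][C@H:3]2C1=O` holds a new five-membered ring fused to the six-membered one. At the saddle point the reacting atoms C2, N8, O9, C3 and C7 form a ring of five atoms.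

The saddle point and the minima on both sides were optimised at B3LYP-D3(BJ)/def2-SVP in the gas phase; every other level enters as a single point on those structures. How high is the barrier at the geometry's own level, and how does the number differ at the other levels? A convention comes before any energy: unless something else is named, an energy here is an electronic energy at B3LYP-D3(BJ)/def2-SVP in the gas phase, and a barrier is counted from the separated molecules.

For the geometry's own level the calculation finds a 0.4 kcal/mol barrier in electronic energy above the separated molecules at B3LYP-D3(BJ)/def2-SVP in the gas phase. The accompanying energy change is a reaction energy of -43.1 kcal/mol in electronic energy between the separate, relaxed molecules of the two sides at B3LYP-D3(BJ)/def2-SVP in the gas phase.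

What does the related level with the other basis set give? The single points yield a 7.1 kcal/mol barrier in electronic energy above the separated molecules at B3LYP/6-31G(d)//B3LYP-D3(BJ)/def2-SVP in the gas phase. As for the shift, set against B3LYP-D3(BJ)/def2-SVP, B3LYP/6-31G(d)//B3LYP-D3(BJ)/def2-SVP raises the barrier, counted from the separated molecules, by 6.7 kcal/mol, both in electronic energy in the gas phase. Beside it stands a reaction energy of -40.6 kcal/mol in electronic energy between the separate, relaxed molecules of the two sides at B3LYP/6-31G(d)//B3LYP-D3(BJ)/def2-SVP in the gas phase.

The remaining level is taken next, and its single points return an 8.1 kcal/mol barrier in electronic energy above the separated molecules at ωB97X-D/def2-TZVP//B3LYP-D3(BJ)/def2-SVP in the gas phase. For the two sides of the step the computed value is a reaction energy of -45.9 kcal/mol in electronic energy between the separate, relaxed molecules of the two sides at ωB97X-D/def2-TZVP//B3LYP-D3(BJ)/def2-SVP in the gas phase. For this one saddle point, set against B3LYP-D3(BJ)/def2-SVP, ωB97X-D/def2-TZVP//B3LYP-D3(BJ)/def2-SVP raises the barrier, counted from the separated molecules, by 7.6 kcal/mol, both in electronic energy in the gas phase.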